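Which bonds have to be made and broken in `c1cc([C:4]2=[CH:3][C@H:6]([SiH3:9])[CH:7]=[CH:8]2)co1>>c1cc([C:4]2=[CH:8][C@@H:7]([SiH3:9])[CH:6]=[CH:3]2)co1`, and what barrier does this step have? As drawn, from left to right, this step is a [1,5]-sigmatropic shift of a silyl group around a cyclopentadiene ring.

Si9-C7 has to form and Si9-C6 has to break: one bond forms, one bond breaks, and both involve the same silicon atom. Si9 carries three hydrogens and keeps them. The reactant has a five-membered carbon ring with a furan ring attached to it. Going round that carbon ring, the atoms are C4, C3, C6, C7 and C8. C6 is the one ring carbon with four single bonds: it bears Si9, one hydrogen, C3 and C7, and it is the stereocentre of the reactant. The double bonds of the ring are C4-C3 and C7-C8, and C3, C7 and C8 each bear one hydrogen. C4 bears no hydrogen; it carries the furan ring, joined through the furan carbon one atom removed from the oxygen. Its ring neighbours are C3 and C8, so C4 is bonded to neither C6 nor C7. No bond of the furan ring changes.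

Beside the making and breaking at silicon, four ring bonds change their drawn order in the same step. C6-C3 rises to a double bond and C8-C4 rises to a double bond. C7-C8 drops to a single bond and C4-C3 drops to a single bond. In the product, Si9 stands on C7, the ring neighbour of C6, and C7 is now the stereocentre, bearing Si9 and one hydrogen. C6 now bears one hydrogen and no silyl group.

Counted from the reactant at its lowest located minimum: electronic energies, gas phase, geometries from B3LYP-D3(BJ)/def2-SVP throughout. 15.0 kcal/mol at B3LYP-D3(BJ)/def2-SVP, 15.0 kcal/mol at B3LYP-D3(BJ)/def2-TZVP: this step's barrier moves by 0.0 kcal/mol between the two. That move has a median of -0.1 kcal/mol in its class (212 steps computed alike) and runs from -0.5 kcal/mol to +0.3 kcal/mol in eight of ten: this step lies inside that span. The class's median move, -0.1 kcal/mol, is small: what counts on a next step of this class computed alike is the allowance: the barrier at B3LYP-D3(BJ)/def2-SVP with the median added came within 0.4 kcal/mol of the barrier at B3LYP-D3(BJ)/def2-TZVP in eight of ten or more of these steps. This step's own sum, 14.9 kcal/mol, misses its barrier at B3LYP-D3(BJ)/def2-TZVP by 0.1 kcal/mol: within the allowance.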